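Which bonds change in the step `[C@H](CCC=C(C)C)([N:5]1CC=C2C(C)(C)[C@H](CC[C@]2(C)C1)O)C.[CH3:9][Cl:4]>>CC(C)=CCC[C@H](C)[N@@+:5]1([CH3:9])CC=C2C(C)(C)[C@@H](O)CC[C@]2(C)C1.[Cl-:4]`, what does its transition state look like, and how high is its barrier?

In the substrate, N5 is a ring nitrogen bearing three carbon groups: two ring methylene groups and a secondary carbon that carries a methyl group and a chain with a carbon-carbon double bond. In the chloromethane, C9 is bonded to three hydrogens and Cl4. Neither the hydroxyl group nor either carbon-carbon double bond sits on N5 or C9. In the product, N5 bears four carbon groups, C9 among them, and a formal positive charge, and Cl4 stands alone as chloride. N5-C9 forms and C9-Cl4 breaks. The step is an SN2 attack on an alkyl halide by a tertiary amine.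

In what comes next, charges and Wiberg bond orders are those of GFN2-xTB.

How long are these two bonds in each picture? The calculation places C9-Cl4 at 1.79 Å at the reactant end of the path and N5-C9 at 1.50 Å in the path's last minimum. Set beside these are 1.96 Å for N5-C9 and 2.34 Å for C9-Cl4 at the transition state. What bond orders belong to the saddle point? The optimised structure shows N5-C9 with a bond order of 0.42 and C9-Cl4 with a bond order of 0.49.

Which partner gives electrons? In the calculation, the substrate has given up charge at the saddle point and the chloromethane has taken up charge at the saddle point.

How high is the step? Structures and energies were computed with OrbMol v2, a neural network potential. Here, gas-phase electronic energy is meant, measured from the separated molecules, unless said otherwise. This step has a barrier of 25.9 kcal/mol. The path was traced from a single initial conformer. The potential approximates ωB97M-V/def2-TZVPD.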